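In `C[C:7]#[N+:9][N-:1]/[C:3](C)=[N:2]/c1cccc(Cl)c1>>C[c:7]1[n:9][n:1][c:3](C)[n:2]1-c1cccc(Cl)c1` the bond to make is C7-N2, and the bonds to break are pi bonds, one in C7-N9 and one in C3-N2. As drawn, from left to right, this step is a ring closure of an N-imidoyl nitrile imine to a 4H-1,2,4-triazole. The left side is a single open-chain molecule. Its nitrile imine end has C7 triple-bonded to N9, with a formal plus charge on N9 and a formal minus charge on N1. N1 is joined to C3 by a single bond, and C3 is double-bonded to N2, the imine nitrogen. C7 and N2 are the two ends of this chain, so the new bond closes a ring. C7 carries a methyl group, and C3 carries the second methyl group. N2 carries a phenyl ring with a chlorine at its meta position. The right side is again a single molecule, a neutral five-membered ring holding three nitrogen atoms and two carbon atoms. N9 and N1 carry no formal charge there. With C7-N2 in place, N2 has three single bonds, to C3, to C7 and to the aryl ring. C7 keeps a double bond to N9 in the drawing of the product. N1-C3 rises to a double bond in the same step. The class is one in which one molecule becomes another; a single level serves throughout, B3LYP-D3(BJ)/def2-SVP in the gas phase, for geometries and harmonic frequencies too; both reaction energies are taken between the reactant and the product, each at its lowest located minimum, the reactant side's energy being taken off the product side's; each species counts as an ideal gas at 1 atm, 298.15 K. A correction of +4.4 kcal/mol leads from this step's reaction energy of -50.3 kcal/mol in electronic energy to -45.9 kcal/mol in free energy. Zero-point energy and thermal enthalpy give +1.2 kcal/mol of the correction, the entropy term +3.2 kcal/mol. For the 14,077 computed steps of whatever class in which one molecule becomes another, the largest with 26 non-hydrogen atoms, the median of the corrections is 0.0 kcal/mol and four in five fall between -1.7 kcal/mol and +2.8 kcal/mol; without a class to go by, the estimate is the electronic reaction energy itself, give or take 2.8 kcal/mol. The 33 steps counted for this class have their median correction at +4.6 kcal/mol, and four in five of the corrections lie between +4.1 kcal/mol and +6.1 kcal/mol; the step told here stands inside that range. The reaction energy in free energy of a further step of this class is estimated by its electronic reaction energy plus 4.6 kcal/mol, the margin being 1.5 kcal/mol, as far as that range reaches from the median; both margins are on the correction between the two kinds of energy, neither on the level's own error. Here the rule by the count of molecules leaves -50.3 kcal/mol as it stands, and the calculation gives -45.9 kcal/mol: a gap of 4.4 kcal/mol, outside that rule's margin of 2.8 kcal/mol. With the class's median instead, -50.3 kcal/mol plus 4.6 kcal/mol makes -45.7 kcal/mol, 0.2 kcal/mol away from the computed -45.9 kcal/mol, inside the class's margin of 1.5 kcal/mol; here the class's rule comes nearer. B3LYP-D3(BJ)/def2-SVP puts this step's electronic reaction energy too high: on the same geometries ωB97M-V/def2-TZVP gives -57.4 kcal/mol.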